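Two reactions to keep side by side: `COC(=O)O[C:5]1=[CH:3][O:1][C:4]1(C)C>>COC(=O)O[C:5]([CH:3]=[O:1])=[C:4](C)C` and `C[C:4]1(C)[O:1][CH:3]=[C:5]1C(=O)C(F)(F)F>>C[C:4](C)=[C:5](C(=O)C(F)(F)F)[CH:3]=[O:1]`. The two reactions shown share their class: either one, taken from left to right as drawn, is a four-electron ring opening of a 2H-oxete.

One thing differs between the two drawings: the group on C5, a methoxycarbonyloxy group in the methoxycarbonyloxy member and a trifluoroacetyl group in the trifluoroacetyl member. Everything else I note here goes for both members. Left-hand side: a four-membered ring made of O1, C3, C5 and C4, with two methyl groups on C4. Right-hand side: an open-chain aldehyde with C3 as its carbonyl carbon and the ring gone. Bond by bond, O1-C4 breaks. O1-C3 rises to a double bond. C5-C4 rises to a double bond. C3-C5 drops to a single bond. Now the position of the varied group: it stands directly on C5 on each side of the arrow, on an atom whose bonds change, and C3 and C4 are its neighbours through C5. In the methoxycarbonyloxy member the group is tied to C5 through an oxygen atom. In the trifluoroacetyl member it is tied to C5 through its carbonyl carbon.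

The structures of reactants and products were optimised once, in the gas phase, and both media use them; what is compared throughout is the electronic reaction energy at B3LYP-D3(BJ)/def2-SVP; right-hand side less left-hand side, taken between the reactant and the product, each at its lowest located minimum: that is either member's reaction energy; two reaction energies within 1.0 kcal/mol of each other are too close to call; otherwise the more negative one is named as the lower.

In the gas phase, -28.0 kcal/mol is computed as the reaction energy of the methoxycarbonyloxy member, -13.3 kcal/mol as that of the trifluoroacetyl member: a difference of 14.7 kcal/mol, and the methoxycarbonyloxy member lies lower.

The reaction energies in a conductor-like polarizable continuum model of toluene are -29.0 kcal/mol (the methoxycarbonyloxy member) and -13.4 kcal/mol (the trifluoroacetyl member): a difference of 15.6 kcal/mol, and the methoxycarbonyloxy member lies lower.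

On paper, the trifluoroacetyl member's reaction forwards and the methoxycarbonyloxy member's backwards add up to an exchange, whose energy is the trifluoroacetyl member's reaction energy less the methoxycarbonyloxy member's.

From the gas phase to the conductor-like model of toluene, -1.0 kcal/mol is the shift of the methoxycarbonyloxy member's reaction energy and -0.1 kcal/mol that of the trifluoroacetyl member's; that takes the difference from +14.7 kcal/mol to +15.6 kcal/mol: a change of 0.9 kcal/mol.

From 264 reactions of this class 368 pairs were formed and counted: the median shift of a reaction energy is 0.5 kcal/mol in size, the median change of a difference 0.3 kcal/mol; eight in ten differences change by 0.6 kcal/mol or less; for the 303 pairs that can be ranked in the gas phase, the ranking in the conductor-like model of toluene is the same in 295, reversed in none and too close to call in 8; this pair was itself counted.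

On a further pair from this class, carry the difference in the gas phase over unchanged; eight times out of ten the difference in the conductor-like model of toluene lies within 0.6 kcal/mol of that; in 295 of the 303 ranked pairs the lower member stays the same; one reaction energy alone shifts by 0.5 kcal/mol in the median, more than the 0.3 kcal/mol of a difference but short of double; the accuracy of the continuum model is not what these counts test.

This pair: a change of 0.9 kcal/mol in the difference, outside the 0.6 kcal/mol that covers eight pairs in ten; the methoxycarbonyloxy member stays the lower member, in the gas phase and in the conductor-like model of toluene.

How often such an estimate holds was counted on some computed cases of the class; for further cases it may hold less often.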